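What is actually drawn here? The step reads `N#Cc1ccc(/[CH:4]=[CH:6]/[CH2:7][S:8][C:2]#[N:3])cc1>>N#Cc1ccc([C@H:4]([N:3]=[C:2]=[S:8])[CH:6]=[CH2:7])cc1`. On the left, C4 carries an aryl ring with a cyano group at the opposite ring position, and C4 is double-bonded to C6. C7 is a methylene group between C6 and S8, and S8 bears C2, which is triple-bonded to N3. On the right, N3 sits on C4, C2 stands between N3 and S8, and C6 and C7 form a terminal vinyl group. So N3-C4 forms and S8-C7 breaks. C7-C6 and C2-S8 rise to double bonds, C6-C4 drops to a single bond, and C2-N3 drops to a double bond. The reacting atoms form a ring of six atoms at the transition state. The step drawn here, read from left to right, is a [3,3]-sigmatropic rearrangement of an allylic cyanate or thiocyanate to an isocyanate or isothiocyanate.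

What could one say before any calculation? From the structures one would expect the aryl ring to lose its conjugation with the double bond, at a cost in stability. The forecaster reasoned that the isothiocyanate linkage would be intrinsically more stable than the thiocyanate linkage. The forecaster expected that gain to outweigh the lost conjugation, and it expected a product below the reactant. The forecaster pictured a transition state with sulfur partly negative and the allyl fragment partly positive. It reasoned that the aryl ring would spread that positive character and ease the barrier. It thought the cyano group on that ring would blunt the help.

How high is the saddle point, and on what terms? The setting, unless another is named: electronic energy, ωB97M-V/def2-TZVP//B3LYP-D3(BJ)/def2-SVP, the gas phase, with a barrier measured from the reactant at its lowest located minimum. The calculation gives a 27.1 kcal/mol barrier in electronic energy above the reactant at its lowest located minimum at ωB97M-V/def2-TZVP//B3LYP-D3(BJ)/def2-SVP in the gas phase. The blind forecast of 27.0 kcal/mol for the barrier in electronic energy above the reactant at its lowest located minimum at ωB97M-V/def2-TZVP//B3LYP-D3(BJ)/def2-SVP in the gas phase came out 0.1 kcal/mol too low, which counts as a hit.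

Is that bare electronic number the whole story? Zero-point energy is the vibrational energy that a molecule keeps even in its lowest vibrational state. With that term included, the saddle point carries a 26.5 kcal/mol barrier in electronic energy with zero-point energy above the reactant at its lowest located minimum at ωB97M-V/def2-TZVP//B3LYP-D3(BJ)/def2-SVP in the gas phase. Enthalpy brings a 26.0 kcal/mol barrier in enthalpy above the reactant at its lowest located minimum at ωB97M-V/def2-TZVP//B3LYP-D3(BJ)/def2-SVP in the gas phase. Free energy in its harmonic form yields a 27.6 kcal/mol barrier in free energy (harmonic, 1 atm) above the reactant at its lowest located minimum at ωB97M-V/def2-TZVP//B3LYP-D3(BJ)/def2-SVP in the gas phase. Treating the low modes differently, with the other standard state, brings a 27.1 kcal/mol barrier in free energy (low modes after Grimme, 1 M) above the reactant at its lowest located minimum at ωB97M-V/def2-TZVP//B3LYP-D3(BJ)/def2-SVP in the gas phase.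

What happens when the geometries stay and the method changes? On the geometries optimised at B3LYP-D3(BJ)/def2-SVP, the saddle point's and those of the minima on both sides, the barrier in electronic energy above the reactant at its lowest located minimum in the gas phase comes to 18.6 kcal/mol at B3LYP-D3(BJ)/def2-SVP, 18.1 kcal/mol at B3LYP-D3(BJ)/6-31G(d), 19.4 kcal/mol at B3LYP-D3(BJ)/def2-TZVP, 26.8 kcal/mol at M06-2X/def2-TZVP and 27.1 kcal/mol at ωB97M-V/def2-TZVP. On the functional side, in electronic energy in the gas phase, the change from B3LYP-D3(BJ)/def2-SVP to M06-2X/def2-TZVP//B3LYP-D3(BJ)/def2-SVP raises the barrier, counted from the reactant at its lowest located minimum, by 8.2 kcal/mol.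

Does a surrounding continuum matter? For acetonitrile, at B3LYP-D3(BJ)/def2-SVP, in electronic energy, the SMD (solvation model based on density) continuum model of acetonitrile in place of the gas phase moves the barrier, counted from the reactant at its lowest located minimum, by 0.2 kcal/mol: the two values count as about the same.

Where does the step lead? The path has a -0.2 kcal/mol reaction energy in electronic energy between the minima at the two ends of the path at ωB97M-V/def2-TZVP//B3LYP-D3(BJ)/def2-SVP in the gas phase. The two species show a -0.5 kcal/mol reaction energy in electronic energy between the reactant and the product, each at its lowest located minimum at ωB97M-V/def2-TZVP//B3LYP-D3(BJ)/def2-SVP in the gas phase. The blind forecast of -4.0 kcal/mol for the reaction energy in electronic energy between the reactant and the product, each at its lowest located minimum at ωB97M-V/def2-TZVP//B3LYP-D3(BJ)/def2-SVP in the gas phase came out 3.5 kcal/mol too low.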